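Take the step as drawn and look at what sits on the reacting atoms: `C[Si](C)(C)C[C:7]([N-:3][N+:6]#[C:9]C)=[O:2]>>C[Si](C)(C)C[c:7]1[n:3][n:6][c:9](C)[o:2]1`. C9 carries a methyl group and stands in a triple bond to N6. N6 has a formal plus charge, and N3 beside it has a formal minus charge. N3 is bonded to C7, and C7 carries O2 in a double bond. What else sits on C7? A methylene group, and that methylene bears a silicon atom with three methyl groups.

As drawn, from left to right, this step is a ring closure of an N-acyl nitrile imine to a 1,3,4-oxadiazole.

What has to change? On the left, C9 and O2 stand at the two ends of the chain O2, C7, N3, N6, C9. On the right they are bonded: C9-O2 forms. The product holds a ring of five atoms. C7-O2 drops to a single bond, N6-C9 drops to a double bond, and N3-C7 rises to a double bond. The formal charges are gone on the right.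

Now you have three questions to put. How high is the barrier to this closure? From which point do you count it? And does the figure stay put when you change the level on the same geometries?

You need a convention before any energy. What follows is electronic energy at ωB97M-V/def2-TZVP on geometries from B3LYP-D3(BJ)/def2-SVP in the gas phase wherever nothing else is named, with each barrier counted from the reactant at its lowest located minimum.

So, how high? The calculation finds a barrier in electronic energy above the reactant at its lowest located minimum at ωB97M-V/def2-TZVP//B3LYP-D3(BJ)/def2-SVP in the gas phase that comes to 4.6 kcal/mol.

Where else can the count start? The path has a minimum at its reactant end, and that minimum is a starting point of its own. Counting from there, you arrive at a barrier in electronic energy above the minimum at the reactant end of the path at ωB97M-V/def2-TZVP//B3LYP-D3(BJ)/def2-SVP in the gas phase that comes to 4.7 kcal/mol.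

Now hold the geometries still and change the level. What do you get? On the geometries optimised at B3LYP-D3(BJ)/def2-SVP, the saddle point's and those of the minima on both sides, the barrier in electronic energy above the reactant at its lowest located minimum in the gas phase comes to 6.5 kcal/mol at B3LYP-D3(BJ)/def2-SVP, 5.5 kcal/mol at B3LYP/6-31G(d), 5.9 kcal/mol at B3LYP-D3(BJ)/def2-TZVP, 5.9 kcal/mol at PBE0-D3(BJ)/def2-TZVP and 4.6 kcal/mol at ωB97M-V/def2-TZVP.

Next, set each level beside the one that produced the geometries. In electronic energy in the gas phase, the change from B3LYP-D3(BJ)/def2-SVP to B3LYP/6-31G(d)//B3LYP-D3(BJ)/def2-SVP moves the barrier, counted from the reactant at its lowest located minimum, by 1.0 kcal/mol, which counts as about the same. Then, in electronic energy in the gas phase, the change from B3LYP-D3(BJ)/def2-SVP to B3LYP-D3(BJ)/def2-TZVP//B3LYP-D3(BJ)/def2-SVP moves the barrier, counted from the reactant at its lowest located minimum, by 0.6 kcal/mol, which counts as about the same. Finally, in electronic energy in the gas phase, the change from B3LYP-D3(BJ)/def2-SVP to PBE0-D3(BJ)/def2-TZVP//B3LYP-D3(BJ)/def2-SVP moves the barrier, counted from the reactant at its lowest located minimum, by 0.6 kcal/mol, which counts as about the same.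

And where does the step lead? The geometries' own level gives a reaction energy in electronic energy between the minima at the two ends of the path at B3LYP-D3(BJ)/def2-SVP in the gas phase that comes to -31.9 kcal/mol. The calculation closes with a reaction energy in electronic energy between the minima at the two ends of the path at ωB97M-V/def2-TZVP//B3LYP-D3(BJ)/def2-SVP in the gas phase that comes to -40.4 kcal/mol.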